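Let us start with what the two paths share, and put the same two molecules on the board for both. Here is the dipole `C=C/[CH:8]=[N+:7](/C)[O-:9]`, with a vinyl group on C8, a methyl group on N7, a formal positive charge on N7 and a formal negative charge on O9. Beside it stands the alkene `C1C[CH:6]=[CH:1]1`, a four-membered ring whose double bond joins C1 and C6.

Two bonds form on either path: C8-C1 closes at one end of the alkene and O9-C6 closes at the other. C8-N7 drops to a single bond, and C1-C6 drops to a single bond. The formal charges on N7 and O9 are gone from the drawn product, and the vinyl group rides along on C8 with its double bond intact.

If the bonds are the same, where is the fork? It lies in the name of the approach. Path 2, drawn as `C=C/[CH:8]=[N+:7](/C)[O-:9].C1C[CH:6]=[CH:1]1>>C=C[C@H:8]1[N:7](C)[O:9][C@H:6]2CC[C@@H:1]12`, is the exo path: the rest of the alkene's ring, the ring that holds C1 and C6, points away from the dipole's middle atom, N7. Path 1, drawn as `C=C/[CH:8]=[N+:7](/C)[O-:9].C1C[CH:6]=[CH:1]1>>C=C[C@H:8]1[N:7](C)[O:9][C@@H:6]2CC[C@H:1]12`, is the endo path: that ring points to the side of N7. The two drawn products keep the same configuration at C8 and carry the opposite one at both C1 and C6.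

That leaves us with some open questions. Which path has the smaller barrier, and by how much? How far has each new bond come at the transition state? Where do the two transition states differ?

We fix our terms before we answer. For the energies, the setting, unless another is named: electronic energy, ωB97M-V/def2-TZVP//B3LYP-D3(BJ)/def2-SVP, the gas phase, with a barrier measured from the separated molecules. For the bonds and atoms, the charges are IAO charges and the bond orders are of Wiberg's kind, in the IAO basis, at B3LYP-D3(BJ)/def2-SVP.

Now we take each path to its transition state. On path 2 the exo transition state holds C8, N7, O9, C6 and C1 in a ring of five atoms, and on path 1 the endo transition state holds the same five atoms in a ring of five. How high does each one stand? From path 1 to path 2 the barrier in electronic energy above the separated molecules at ωB97M-V/def2-TZVP//B3LYP-D3(BJ)/def2-SVP in the gas phase goes down by 2.8 kcal/mol, from 17.3 kcal/mol to 14.5 kcal/mol. On the fork itself, path 2 is favoured over path 1, of the paths computed.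

What sets the two transition states apart? We look at the two new bonds and at the four atoms that carry them. Laid side by side, the two paths are about the same in the share of its change in bond order that C8-C1 has made, the share of its change in bond order that O9-C6 has made, the charge on C8, the charge on O9, the charge on C1 and the charge on C6, all at the transition state. Within path 2 we can ask how the two new bonds stand against each other. At the transition state of path 2, O9-C6 and C8-C1 are about equally far along.

Now the other side of each path: the products `C=C[C@@H]1[C@@H]2CC[C@@H]2ON1C` and `C=C[C@@H]1[C@H]2CC[C@H]2ON1C`, each a five-membered ring fused to a four-membered ring. How do their energies stand against the starting molecules? The reaction energy in electronic energy between the separate, relaxed molecules of the two sides at ωB97M-V/def2-TZVP//B3LYP-D3(BJ)/def2-SVP in the gas phase on path 2, -38.4 kcal/mol, is lower than that on path 1, -36.1 kcal/mol.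

We put the two barriers side by side once more, now at the level of the optimised structures: the barrier in electronic energy above the separated molecules at B3LYP-D3(BJ)/def2-SVP in the gas phase on path 2, 10.1 kcal/mol, is lower than that on path 1, 13.2 kcal/mol.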